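`c1ccc([C:8]2=[CH:7][CH:3]=[CH:9][C@@H:6]2[SiH3:1])cc1`

Si1-C9 forms and Si1-C6 breaks, and these are the one bond made and the one bond lost in this step. Both silicon contacts lie on the same ring. The reactant, `[SiH3][C@H]1C=CC=C1c1ccccc1`, is built on a five-membered carbon ring with two double bonds and one saturated ring carbon. Its labelled form is `c1ccc([C:8]2=[CH:7][CH:3]=[CH:9][C@@H:6]2[SiH3:1])cc1`. The saturated carbon is C6, which carries the silyl group and one hydrogen. C6 has two ring neighbours: C8, which bears the phenyl group and no hydrogen, and C9, which bears one hydrogen. Going on round the ring from C9 comes C3, then C7, and C7 is bonded to C8; C3 and C7 each bear one hydrogen. In the reactant the double bonds lie between C8 and C7 and between C9 and C3. The silyl group therefore starts directly next to the phenyl-bearing carbon, and the carbon that receives it is the neighbour on the other side of C6.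

As the silyl group passes from C6 to C9, the double bonds of the ring shift with it. C6-C8 rises to a double bond. C3-C7 rises to a double bond. C9-C3 drops to a single bond. C7-C8 drops to a single bond. The ring stays closed throughout the drawn change. The product, `[SiH3][C@H]1C=CC(c2ccccc2)=C1`, is again a five-membered carbon ring with two double bonds and one saturated ring carbon, and its labelled form is `c1ccc([C:8]2=[CH:6][C@@H:9]([SiH3:1])[CH:3]=[CH:7]2)cc1`. The saturated carbon is now C9, which holds the silyl group and its one hydrogen. The phenyl group stays on C8, and C6 keeps its hydrogen. In the product, C6 stands between C8 and C9, so the silyl group and the phenyl group sit on ring carbons one atom apart.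

For this reaction's class there is a card, counted over 43 reactions that we computed ourselves; as drawn, each is a [1,5]-sigmatropic shift of a silyl group around a cyclopentadiene ring, and each has a path that joins its two ends; all of them are computed here along the path that moves the silyl group from the saturated ring carbon to the neighbouring ring carbon on the side away from the ring's other group, and start from a 5-(dimethylsilyl)cyclopentadiene with a group at position 1, a 5-silylcyclopentadiene with a group at position 1 or a 5-(trimethylsilyl)cyclopentadiene with a group at position 1. Energies are electronic energies at ωB97M-V/def2-TZVP//B3LYP-D3(BJ)/def2-SVP in the gas phase; a barrier counts from the minimum at the reactant end of the path. The card's median barrier is 12.8 kcal/mol, and eight of ten of its barriers lie between 12.3 kcal/mol and 14.3 kcal/mol. With each member left out in turn, the median of the others misses its barrier by 0.7 kcal/mol on the mean and comes within two kcal/mol for 91% of them. Made without this reaction, the estimate is 12.8 kcal/mol. The calculation gives a barrier of 12.6 kcal/mol. Against the card's middle eight tenths this barrier lies inside the span. The estimate came out 0.2 kcal/mol too high, a miss smaller than the card's mean error of 0.7 kcal/mol. At the saddle point, for Si1-C9 eight of ten of the card's reactions have 2.14 Å to 2.20 Å, the card estimates 2.15 Å, and the calculation gives 2.14 Å; for Si1-C6 eight of ten of the card's reactions have 2.14 Å to 2.19 Å, the card estimates 2.16 Å, and the calculation gives 2.15 Å. As judged by how far its bonds have changed, the saddle point is central.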